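`C=CC[N+:9](=[CH2:2])[O-:5].N#CC[CH:7]=[CH2:6]`

You are after two new bonds, C2-C7 and O5-C6, and here they are in the drawing: `C=CC[N+:9](=[CH2:2])[O-:5].N#CC[CH:7]=[CH2:6]>>C=CC[N:9]1[CH2:2][C@H:7](CC#N)[CH2:6][O:5]1`. The step drawn here, read from left to right, is a 1,3-dipolar cycloaddition of a nitrone to an alkene. Take the nitrone, `C=CC[N+:9](=[CH2:2])[O-:5]`. What does it bring to the reaction? C2 is a methylene end, double-bonded to N9. N9 carries the formal positive charge and an allyl group. O5, singly bonded to N9, carries the formal negative charge. Now the alkene, `[CH2:6]=[CH:7]CC#N`. What sits at its two reacting atoms? C6 is a terminal methylene carbon, and C7 bears one hydrogen and the cyanomethyl group. Which drawn double bonds have to give way? C2-N9 drops to a single bond, and C7-C6 drops to a single bond. What shape does the meeting take? At the saddle point the reacting atoms form a ring of five atoms, and the arrangement is endo, with cyanomethyl as the reference group. And what is new in the product, `C=CC[N:9]1[CH2:2][C@H:7](CC#N)[CH2:6][O:5]1`? You now have a neutral five-membered ring of N9, C2, C7, C6 and O5, and C7 is a stereocentre bearing the cyanomethyl group. One level throughout, B3LYP-D3(BJ)/def2-SVP, gas phase, geometries and harmonic frequencies included; in this class two molecules meet at the saddle point; each barrier is taken from the separated molecules. Vibrations keep half a quantum each even at absolute zero: the zero-point energy; its change on the way to the saddle point goes into the barrier. The electronic barrier of this step, 6.2 kcal/mol, becomes 7.9 kcal/mol with zero-point energy: the correction amounts to +1.7 kcal/mol. The class is counted over 319 steps: their median correction is +1.6 kcal/mol, and four in five of them fall between +1.2 kcal/mol and +1.9 kcal/mol; the step told here lies inside that range. With 1.6 kcal/mol added, the electronic barrier met the barrier with zero-point energy within 0.4 kcal/mol in at least four of five counted steps; the same serves for a further step of the class. This step's own sum, 7.8 kcal/mol, misses the computed 7.9 kcal/mol by 0.1 kcal/mol: inside the margin.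

How often such an estimate holds was counted on some computed cases of the class; for further cases it may hold less often.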